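Start with the drawing: `C[S@@:2](=[O:6])[C:5](C)([CH3:4])[CH2:10]c1ccco1` is a sulfoxide. Its sulfur S2 carries a methyl group and the oxygen O6, and its third neighbour is C5. C5 carries two methyl groups and a methylene group, and that methylene group bears a furan ring. Hydrogens of two kinds therefore stand on the carbons next to C5: those of the methyl groups and those of the methylene group beside the ring. Count along the chain from O6 and each such hydrogen stands on a carbon bonded to C5, which is bonded to S2.

Taking a methyl hydrogen gives `C[S@@:2](=[O:6])[C:5](C)(Cc1ccco1)[CH3:4]>>C[S:2][OH:6].C[C:5](Cc1ccco1)=[CH2:4]`. Here H4-C4 breaks, H4-O6 forms, C5-S2 breaks, S2-O6 drops to a single bond, and C4-C5 rises to a double bond. Taking a methylene hydrogen gives `C[S@@:2](=[O:6])[C:5](C)(C)[CH2:10]c1ccco1>>C[S:2][OH:6].C[C:5](C)=[CH:10]c1ccco1`. Here H10-C10 breaks, H10-O6 forms, C5-S2 breaks, S2-O6 drops to a single bond, and C10-C5 rises to a double bond. Both paths release the same small molecule, `CSO`. They differ in the alkene: `C=C(C)Cc1ccco1` has its double bond at the end of the chain, and `CC(C)=Cc1ccco1` has it right beside the furan ring.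

The forecaster reasoned that the methyl hydrogen path would break an ordinary carbon-hydrogen bond and that nothing electronic would bring its barrier down. The forecaster expected that the furan ring would weaken the carbon-hydrogen bond on the neighbouring carbon. It reasoned that the new alkene would be conjugated and trisubstituted, and that this gain would already be felt at the transition state. It thought that the ring would also get in the way beside a methyl group on C5 and eat into part of that gain. The forecaster expected that the methylene hydrogen path would have the lower barrier, and it guessed at a size for the gap as well.

Unless something else is named, barriers are counted from the reactant at its lowest located minimum and given in electronic energy, in the gas phase, at ωB97M-V/def2-TZVP//B3LYP-D3(BJ)/def2-SVP. The blind forecast that the methylene hydrogen path would have the lower barrier holds: the barrier in electronic energy above the reactant at its lowest located minimum at ωB97M-V/def2-TZVP//B3LYP-D3(BJ)/def2-SVP in the gas phase on the methylene hydrogen path, 32.9 kcal/mol, is lower than that on the methyl hydrogen path, 36.5 kcal/mol. On the size of the gap, the blind forecast of 2.5 kcal/mol for the gap by which the methylene hydrogen path would lie below the other, both barriers taken in electronic energy above the reactant at its lowest located minimum at ωB97M-V/def2-TZVP//B3LYP-D3(BJ)/def2-SVP in the gas phase, came out 1.1 kcal/mol too small, which counts as a hit.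

In the calculation, the barrier in electronic energy above the reactant at its lowest located minimum at ωB97M-V/def2-TZVP//B3LYP-D3(BJ)/def2-SVP in the gas phase of the methyl hydrogen path lies 3.6 kcal/mol above that of the methylene hydrogen path, and the methylene hydrogen path is favoured over the methyl hydrogen path, of the paths computed. For the same pair of paths, the barrier in electronic energy above the reactant at its lowest located minimum at B3LYP-D3(BJ)/def2-SVP in the gas phase on the methylene hydrogen path, 20.3 kcal/mol, is lower than that on the methyl hydrogen path, 24.6 kcal/mol. For the whole reaction, the reaction energy in electronic energy between the separate, relaxed molecules of the two sides at ωB97M-V/def2-TZVP//B3LYP-D3(BJ)/def2-SVP in the gas phase on the methyl hydrogen path, 19.5 kcal/mol, is higher than that on the methylene hydrogen path, 16.6 kcal/mol.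

Next come the transition states themselves, with three distances to read on each. By bond order is meant the Wiberg bond order in the IAO basis, at B3LYP-D3(BJ)/def2-SVP. The transition state is central in both paths.

One optimised structure has H4-O6 at 1.29 Å and H4-C4 at 1.32 Å and C5-S2 at 2.52 Å at the transition state of the methyl hydrogen path. Bond by bond, H4-O6 has covered 48% of the way to its product bond order, H4-C4 has covered 50% of the way to its product bond order and C5-S2 has covered 57% of the way to its product bond order. For the two bonds to the moving hydrogen, H4-C4 and H4-O6 are about equally far along at the transition state of the methyl hydrogen path.

The other optimised structure has H10-O6 at 1.28 Å and H10-C10 at 1.34 Å and C5-S2 at 2.41 Å at the transition state of the methylene hydrogen path. Here H10-O6 has covered 48% of the way to its product bond order, H10-C10 has covered 50% of the way to its product bond order and C5-S2 has covered 48% of the way to its product bond order. Of the bonds to the moving hydrogen, at the transition state of the methylene hydrogen path, H10-C10 and H10-O6 are about equally far along. Across the ring of moving atoms, C5-S2 and H10-O6 are about equally far along at the transition state of the methylene hydrogen path.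

Both paths break the same C5-S2 bond, and that is the one bond to hold up across them. In bond order, the share of its change in bond order that C5-S2 has made at the transition state of the methylene hydrogen path, 48%, is smaller than that at the transition state of the methyl hydrogen path, 57%. In distance, C5-S2 at the transition state of the methyl hydrogen path, 2.52 Å, is longer than that bond at the transition state of the methylene hydrogen path, 2.41 Å.

Does the C5-S2 distance at the transition state go along with the barrier here?

In this pair the lower barrier in electronic energy above the reactant at its lowest located minimum at ωB97M-V/def2-TZVP//B3LYP-D3(BJ)/def2-SVP in the gas phase goes with the shorter C5-S2 distance at the transition state.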